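Start with the drawing: `C/[C:2]([CH3:3])=[C:1](\c1ccncc1)[CH:4]=[O:7]>>C[C:2](=[CH2:3])/[C:1](c1ccncc1)=[CH:4]\[OH:7]`. C1 carries the pyridine ring and the aldehyde carbon C4, and C2, at the other end of the alkene, carries two methyl groups, one of which is C3. H3 sits on C3, and O7 is the aldehyde oxygen. The atoms C3, C2, C1, C4 and O7 run in an unbroken chain. Along it the H3-C3 bond breaks and the H3-O7 bond forms. C3-C2 rises to a double bond, C2-C1 drops to a single bond, C1-C4 rises to a double bond and C4-O7 drops to a single bond.

As drawn, from left to right, this step is a [1,5] sigmatropic shift of hydrogen from a methyl group, cis to the carbonyl group, to the oxygen of an enone or enal, giving a dienol.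

How hard should this be? The forecaster reasoned that the hydrogen must travel through a bent cyclic arrangement with the pi system reorganizing. It reasoned, mistakenly, that the C3 hydrogen sits on an ordinary alkyl carbon with only remote conjugation to acidify it; C3 is in fact allylic, attached directly to the conjugated enal. The forecaster thought that the pyridine ring should ease the developing polarization toward the oxygen a little. The forecaster concluded that the barrier should lie somewhat below that of an all-carbon hydrogen shift. For the end point, the forecaster reasoned that an enol should lie above its carbonyl tautomer. It expected extended conjugation with the ring to make up part of that gap. The forecaster concluded that the step should be uphill.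

Now to the calculation. Unless the sentence names something else, read every energy as electronic energy at ωB97M-V/def2-TZVP on geometries from B3LYP-D3(BJ)/def2-SVP in the gas phase and every barrier as measured from the reactant at its lowest located minimum. The saddle point of this step stands at a barrier of 28.3 kcal/mol in electronic energy above the reactant at its lowest located minimum at ωB97M-V/def2-TZVP//B3LYP-D3(BJ)/def2-SVP in the gas phase. The blind forecast of 33.0 kcal/mol for the barrier in electronic energy above the reactant at its lowest located minimum at ωB97M-V/def2-TZVP//B3LYP-D3(BJ)/def2-SVP in the gas phase was 4.7 kcal/mol too high.

That figure is one way of quoting this saddle point, and the other kinds of energy form a ladder from it. The next rung is a barrier of 25.9 kcal/mol in electronic energy with zero-point energy above the reactant at its lowest located minimum at ωB97M-V/def2-TZVP//B3LYP-D3(BJ)/def2-SVP in the gas phase. The rung after it is a barrier of 25.2 kcal/mol in enthalpy above the reactant at its lowest located minimum at ωB97M-V/def2-TZVP//B3LYP-D3(BJ)/def2-SVP in the gas phase. The activation quantity that goes into a rate comes next: the gap between the reactant and the saddle point once heat and disorder are both counted. Its first form is a barrier of 26.8 kcal/mol in free energy (harmonic, 1 atm) above the reactant at its lowest located minimum at ωB97M-V/def2-TZVP//B3LYP-D3(BJ)/def2-SVP in the gas phase, and the switch of standard state leaves a barrier of 26.8 kcal/mol in free energy (harmonic, 1 M) above the reactant at its lowest located minimum at ωB97M-V/def2-TZVP//B3LYP-D3(BJ)/def2-SVP in the gas phase. A second treatment of the low modes yields a barrier of 26.6 kcal/mol in free energy (low modes after Grimme, 1 atm) above the reactant at its lowest located minimum at ωB97M-V/def2-TZVP//B3LYP-D3(BJ)/def2-SVP in the gas phase, and the same switch yields a barrier of 26.6 kcal/mol in free energy (low modes after Grimme, 1 M) above the reactant at its lowest located minimum at ωB97M-V/def2-TZVP//B3LYP-D3(BJ)/def2-SVP in the gas phase.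

Now the method. Level after level on the same structures (the saddle point and the minima on both sides, from B3LYP-D3(BJ)/def2-SVP), the barrier in electronic energy above the reactant at its lowest located minimum in the gas phase reads 25.0 kcal/mol at B3LYP-D3(BJ)/def2-SVP, 28.7 kcal/mol at B3LYP-D3(BJ)/6-31G(d), 28.2 kcal/mol at M06-2X/6-311+G(d,p), 28.2 kcal/mol at ωB97X-D/def2-TZVP and 28.3 kcal/mol at ωB97M-V/def2-TZVP. Read as steps from the first entry, from B3LYP-D3(BJ)/def2-SVP to B3LYP-D3(BJ)/6-31G(d)//B3LYP-D3(BJ)/def2-SVP the barrier, counted from the reactant at its lowest located minimum, rises by 3.7 kcal/mol; both barriers are in electronic energy in the gas phase. Next, from B3LYP-D3(BJ)/def2-SVP to M06-2X/6-311+G(d,p)//B3LYP-D3(BJ)/def2-SVP the barrier, counted from the reactant at its lowest located minimum, rises by 3.2 kcal/mol; both barriers are in electronic energy in the gas phase. Then from B3LYP-D3(BJ)/def2-SVP to ωB97X-D/def2-TZVP//B3LYP-D3(BJ)/def2-SVP the barrier, counted from the reactant at its lowest located minimum, rises by 3.2 kcal/mol; both barriers are in electronic energy in the gas phase.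

Solvent models come last. First, the barrier, counted from the reactant at its lowest located minimum, moves by 0.6 kcal/mol on the way from the gas phase into a conductor-like polarizable continuum model of acetonitrile, at B3LYP-D3(BJ)/def2-SVP, in electronic energy: the two values count as about the same. With the second model of that solvent, the barrier, counted from the reactant at its lowest located minimum, moves by 0.5 kcal/mol on the way from the gas phase into the SMD (solvation model based on density) continuum model of acetonitrile, at B3LYP-D3(BJ)/def2-SVP, in electronic energy: the two values count as about the same. Turning to the other solvent, the barrier, counted from the reactant at its lowest located minimum, moves by 0.3 kcal/mol on the way from the gas phase into a conductor-like polarizable continuum model of toluene, at B3LYP-D3(BJ)/def2-SVP, in electronic energy: the two values count as about the same. Its second model completes the set: the barrier, counted from the reactant at its lowest located minimum, moves by 0.4 kcal/mol on the way from the gas phase into the SMD (solvation model based on density) continuum model of toluene, at B3LYP-D3(BJ)/def2-SVP, in electronic energy: the two values count as about the same.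

Now for where the step leads. The path shows a 7.5 kcal/mol reaction energy in electronic energy between the minima at the two ends of the path at B3LYP-D3(BJ)/def2-SVP in the gas phase. It also shows a 6.3 kcal/mol reaction energy in electronic energy between the minima at the two ends of the path at ωB97M-V/def2-TZVP//B3LYP-D3(BJ)/def2-SVP in the gas phase. The calculation has a 6.3 kcal/mol reaction energy in electronic energy between the reactant and the product, each at its lowest located minimum at ωB97M-V/def2-TZVP//B3LYP-D3(BJ)/def2-SVP in the gas phase. The blind forecast of 10.0 kcal/mol for the reaction energy in electronic energy between the reactant and the product, each at its lowest located minimum at ωB97M-V/def2-TZVP//B3LYP-D3(BJ)/def2-SVP in the gas phase was 3.7 kcal/mol too high.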